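The bonds to be made and broken can be read from the labelled reaction `CC[C:3]#[N+:5][O-:6].O=C1C=C(Br)C(=O)[CH:1]=[CH:9]1>>CC[C:3]1=[N:5][O:6][C@H:1]2C(=O)C(Br)=CC(=O)[C@@H:9]12`. Two bonds form: C3-C9 joins the nitrile oxide carbon to a ring carbon of the quinone, and O6-C1 joins the terminal oxygen to the neighbouring ring carbon. No bond breaks; the other changes are changes of bond order. C3-N5 is triple in the nitrile oxide and double in the product. C9-C1 is a ring double bond with one hydrogen at each end, and it drops to a single bond. N5-O6 is drawn single on both sides, although the formal positive charge on N5 and the formal negative charge on O6 are gone from the product.

In `CC[C:3]#[N+:5][O-:6]`, C3 bears the ethyl group and N5 stands between C3 and O6, so the two ends of this three-atom chain are the atoms that take up new bonds. The quinone `O=C1[CH:9]=[CH:1]C(=O)C(Br)=C1` has two ring double bonds. One carries the bromine; the other is C9-C1, and the drawn reaction uses this one. C1 is bonded to the carbonyl carbon next to the bromine-bearing carbon, and C9 is bonded to the other carbonyl carbon. Two orientations can join the chain ends to C1 and C9, and the drawn reaction places O6 on C1 and C3 on C9.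

In the product `CC[C:3]1=[N:5][O:6][C@H:1]2C(=O)C(Br)=CC(=O)[C@@H:9]12`, the atoms C3, N5, O6, C1 and C9 close a five-membered ring, which shares C9-C1 with the six-membered ring. That six-membered ring keeps both carbonyl groups and the double bond that bears the bromine. C1 now holds hydrogen, O6, a carbonyl carbon and C9, while C9 holds hydrogen, C3, a carbonyl carbon and C1; both are stereocentres as drawn. Both new bonds belong to the same step, and at its saddle point the reacting atoms form a ring of five atoms.

Each number in a solvent rests on single points at the gas-phase geometries, in electronic energy at B3LYP-D3(BJ)/def2-SVP, and is set against the gas phase; the barrier is counted from the complex of the two partners; up to 0.5 kcal/mol counts as about the same. The calculation finds a barrier of 13.4 kcal/mol in the gas phase for this step. Acetonitrile raises the barrier by 0.3 kcal/mol in the conductor-like model and raises it by 0.5 kcal/mol in SMD: both count as about the same as in the gas phase. Toluene raises the barrier by 0.2 kcal/mol in the conductor-like model and raises it by 0.6 kcal/mol in SMD: the first counts as about the same as in the gas phase. Acetonitrile and toluene leave the barrier about where the other does, 0.1 kcal/mol apart, both in the conductor-like model. By charge is meant the IAO charge. The labelled atoms are C3, N5 and O6 of the nitrile oxide chain and the ring carbons C1 and C9 of the quinone, and at them C3-C9 and O6-C1 form, C3-N5 goes from triple to double and C9-C1 drops to a single bond. The labelled atoms bear about as much charge, whatever its sign, at the transition state as at the reactant end of the path. In every 100 steps computed alike whose labelled atoms bear about as much charge, signs aside, at the transition state, acetonitrile in the conductor-like model lowers the barrier in 47, raises it in 18 and leaves it about the same in 35: this step belongs to the 35 with about the same barrier; in SMD acetonitrile leaves this step's barrier about the same.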